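Read `CC[Se:1]C.Clc1ccc([C:4](=[O:3])[O:8][OH:9])cc1>>CC[Se@@:1](C)=[O:9].Clc1ccc([C:4]([OH:3])=[O:8])cc1` for its bonds first: Se1-O9 and H9-O3 have to form, O9-H9 and O9-O8 have to break. As drawn, from left to right, this step is an oxidation of a selenide to the selenoxide by a peracid. Partner A is `CC[Se:1]C`, which bears Se1, and partner B is `[O:3]=[C:4]([O:8][OH:9])c1ccc(Cl)cc1`, which bears H9, O3, C4, O8 and O9. The drawing settles a few things. Se1 carries an ethyl group and a methyl group. O9 is the outer oxygen of the peracid, joined to O8 and H9, and O8 is joined to C4, which also bears the double bond to O3 and the chlorine-bearing ring. H9 therefore has to travel from O9 to O3, while C4-O3 drops to a single bond and O8-C4 rises to a double bond.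

The drawing leaves the timing open. Does the selenium reach O9 while H9 is still in place? Does anything interrupt the change from one end of the path to the other? Which partner gives electrons, and what does the bending cost?

Start with the geometry, since everything else hangs on it. The optimised saddle point has a single imaginary frequency of 287i cm-1 and lengths of 2.37 Å for Se1-O9 and 1.76 Å for H9-O3 and 0.99 Å for O9-H9 and 1.73 Å for O9-O8 at the transition state. The path starts from O9-O8 at 1.43 Å at the reactant end of the path and O9-H9 at 1.00 Å.

Lengths need a second measure beside them. Charges are IAO charges and bond orders are Wiberg bond orders in the IAO basis, at B3LYP-D3(BJ)/def2-SVP. How far has each bond come on that measure? Se1-O9 stands at 30% of its change in bond order at the transition state, and O9-O8 stands at 38% of its change in bond order. H9-O3 stands at 9% of its change in bond order, while O9-H9 stands at 0% of its change in bond order. The four forming and breaking bonds have made 19% of their change in bond order on average, and the saddle point is early. As for the sequence, along the path O9-O8 changes before H9-O3, and along the path O9-H9 lags behind Se1-O9. And the hydrogen? Along the path H9-O3 and O9-H9 change together. Is there any pause on the way? Along the path the bonds change in one stage.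

Which way does charge run? Partner A has given up 0.35 e of charge at the transition state, and partner B has taken up 0.35 e of charge at the transition state. The selenium itself carries 0.14 e on Se1 at the reactant end of the path and then 0.39 e on Se1 at the transition state.

Energies have to enter now, and what follows is electronic energy at ωB97M-V/def2-TZVP on geometries from B3LYP-D3(BJ)/def2-SVP in the gas phase wherever nothing else is named, with each barrier counted from the separated molecules. Which pairing of frontier orbitals lies closer? The gap from the HOMO of partner A to the LUMO of partner B at B3LYP-D3(BJ)/def2-SVP, 3.5 eV, is smaller than the gap from the HOMO of partner B to the LUMO of partner A at B3LYP-D3(BJ)/def2-SVP, 7.9 eV. What does it cost to bend each partner into shape? The electronic distortion energy of partner A at B3LYP-D3(BJ)/def2-SVP in the gas phase, 0.3 kcal/mol, is smaller than that of partner B, 17.7 kcal/mol. Against that cost stands an electronic interaction energy of -18.3 kcal/mol between the two distorted partners at the transition state at B3LYP-D3(BJ)/def2-SVP in the gas phase.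

How high is the climb, then? The calculation gives a barrier above the separated molecules, in electronic energy at ωB97M-V/def2-TZVP//B3LYP-D3(BJ)/def2-SVP in the gas phase that comes to 11.0 kcal/mol. And where does the step end? It ends with a reaction energy between the separate, relaxed molecules of the two sides, in electronic energy at ωB97M-V/def2-TZVP//B3LYP-D3(BJ)/def2-SVP in the gas phase that comes to -31.5 kcal/mol.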